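`[Pd:5](<-[C:3]1N(CCN1c1c(cc(C)cc1C)C)c1c(C)cc(C)cc1C)([C@@H:2]([CH2:1]c1cc(ccc1-c1nc(no1)-c1ccc2nc[nH]c2c1)F)C(=O)OC)[Br:4]`

The organic partner, the alkyl chain you asked about, is bound to Pd5 through C2, which also bears a methyl ester. Its neighbour C1 bears H1 and a fluorinated benzene ring, and that ring carries an oxadiazole leading on to a benzimidazole. Your question was what this chain does next, and the drawing holds the answer: `[Pd:5](<-[C:3]1N(CCN1c1c(cc(C)cc1C)C)c1c(C)cc(C)cc1C)([C@@H:2]([CH2:1]c1cc(ccc1-c1nc(no1)-c1ccc2nc[nH]c2c1)F)C(=O)OC)[Br:4]>>[PdH:5]<-1(<-[C:3]2N(c3c(C)cc(cc3C)C)CCN2c2c(C)cc(C)cc2C)(<-[CH:1](c2cc(ccc2-c2onc(-c3ccc4c(c3)[nH]cn4)n2)F)=[CH:2]1C(OC)=O)[Br:4]`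

In kind, the step is a beta-hydride elimination at palladium. In the starting complex Pd5 holds a dimesityl imidazolidinylidene carbene and bromide. Behind both energies and geometries stands OrbMol v2, which is a neural network potential. At the start H1 and C1 are held by Pd5 in an agostic contact, which the drawing does not show. Read the step as a hydrogen changing owners. By the drawing, Pd5-H1 forms, and C1-H1 breaks; C1 joins Pd5 as part of the bound alkene.

A forecaster was given the kind of step, the drawing and a short note on the start, and no number. The forecaster reasoned that the held contact had already paid most of the cost of reaching the metal, leaving only a short slide of H1 from C1 to Pd5 and a small barrier. The strongly donating carbene seemed to make Pd5 electron-rich enough to accept the hydrogen, and the bromide opposite the contact seemed to leave that site open for a hydride. With C1 benzylic and C2 bearing the ester, the forecaster saw a new double bond conjugated on both sides, easing the transition state and the product, and an electron-poor alkene ready to accept back-donation, set against some crowding between the aryl group and the mesityl rings. Losing the agostic hold and the strong bond from palladium to the alkyl carbon seemed almost repaid by the hydride and the alkene, which left the end slightly uphill. The saddle was pictured as late, with the new metal-hydrogen bond almost complete, as in other late-metal hydrogen transfers.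

The calculation follows the hydrogen. How far has H1 travelled at the transition state? C1-H1 is 1.21 Å in the first minimum and 1.65 Å at the saddle. Pd5-H1 is 1.55 Å in the transition state and 1.54 Å in the second minimum. Now hold the forecast against those lengths. For C1-H1 in the transition state the guess stood at 1.50 Å, 0.15 Å too short. On Pd5-H1 at the saddle point the forecaster gave 1.60 Å, which is 0.05 Å too long.

Next, watch the carbon framework that the hydrogen leaves. Pd5-C1 is 2.28 Å in the first minimum and 2.21 Å in the transition state. Pd5-C2 passes from 2.06 Å through 2.15 Å at the saddle to 2.27 Å. At the transition state C2-C1 is 1.41 Å; it is 1.49 Å in the first minimum and 1.37 Å in the second minimum. The other ligands take part too. In the first minimum Pd5-C3 is 2.05 Å, at the transition state 2.01 Å, in the second minimum 1.98 Å. At the saddle point Pd5-Br4 comes to 2.49 Å; it is 2.44 Å in the first minimum and 2.53 Å in the second minimum. On Pd5, C2 lies opposite C3 at the start and the former H1 opposite Br4 at the end, and no rearranged form was calculated. In the first minimum the angle C2-Pd5-Br4 is 98°, at the transition state 95°, in the second minimum 84°. The bound alkene ends with its two groups on opposite sides of the double bond.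

OrbMol v2 approximates ωB97M-V/def2-TZVPD, and a small network trained at that level on similar steps corrected the electronic energies. And what does the step cost? The scale is gas-phase electronic energy, from the first minimum. The step crosses a barrier that comes to 2.3 kcal/mol. One starting conformer underlies the barrier. For the barrier the guess came to 6.0 kcal/mol, 3.7 kcal/mol too high. The second minimum sits 1.3 kcal/mol below the first. For end minus start the forecast was 3.0 kcal/mol, 4.3 kcal/mol too high.

Weigh those energies against the method itself. One barrier of the step, forward or back, lies near the method's error. The electronic energies hold no zero-point energy, and a hydrogen moves in this step. The earlier and later steps of the cycle were not calculated.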